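Note to self on the ring opening of `[O:8]1[NH:1][NH:4][NH:6][CH2:7]1`. On seeing the structures, the forecaster thought of a cycloaddition run backwards, with a saturated ring expected to fall apart into a two-atom fragment and a three-atom fragment.

What the drawing says. The reactant is a five-membered ring made of O8, N1, N4, N6 and C7. The products are `[NH:6]=[CH2:7]`, built from N6 and C7, and `[H]/[N:4]=[NH+:1]/[O-:8]`, built from N4, N1 and O8, drawn with a positive formal charge on N1 and a negative one on O8. N4-N6 breaks and C7-O8 breaks. C7-N6 rises to a double bond and N1-N4 rises to a double bond. N1-O8 is drawn single on both sides.

Now the forecaster's reasoning toward the barrier. The forecaster reasoned that a ring built from single bonds between lone-pair-bearing heteroatoms should start high in energy. It reasoned that the fragmentation should therefore cost little overall, and that the barrier should come in under what a carbon-rich ring would need for the same kind of splitting.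

On the lengths, the forecaster pictured the lone pair on N6 pushing into the growing imine and expelling O8. The carbon-oxygen bond was therefore expected to be the more stretched of the two at the saddle point. The nitrogen-nitrogen bond was expected to stretch somewhat less, and the forecaster thought its cleavage would be driven by the lone pair on N1.

On the position, the forecaster argued that a charge-separated fragment without any medium around it should keep the saddle point away from the separated fragments. It reasoned that both breaking bonds should keep some bonding there, so that the transition state would be central.

Over to the calculation, geometry to begin with. The reacting atoms form a ring of five atoms at the saddle point, which carries a single imaginary frequency of 541i cm-1. The optimised reactant has N4-N6 at 1.41 Å at the reactant end of the path and C7-O8 at 1.41 Å. Take the nitrogen-nitrogen bond: the saddle point shows N4-N6 at 1.91 Å at the transition state. The forecast of 1.95 Å for N4-N6 came out 0.04 Å too long, which counts as a hit. Then the carbon-oxygen bond, which stands as C7-O8 at 1.82 Å. For this length, the forecast of 2.10 Å for C7-O8 came out 0.28 Å too long. The guess that the carbon-oxygen bond would be the more stretched at the saddle point did not hold, as the nitrogen-nitrogen bond has lengthened more. One more item on the motion itself, worth keeping beside the lengths: C7-O8 makes up 63% of the stretching of the two breaking bonds in the imaginary mode.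

Next question: how far have the bonds come? A convention before the values: bond orders are Wiberg bond orders in the IAO basis and charges are IAO charges, at B3LYP-D3(BJ)/def2-SVP. For the two breaking bonds, the bond order of N4-N6 at the transition state, 0.54, and that of C7-O8, 0.54, are about the same. The bonds that gain order appear as C7-N6 with a bond order of 1.41 at the transition state, N1-N4 with a bond order of 1.32 and N1-O8 with a bond order of 1.16. In terms of progress, N4-N6 has covered 48% of the way to its product bond order, and C7-O8 has covered 45% of the way to its product bond order. The calculation also reports that on average the two breaking bonds stand at 47% of their change in bond order. As for where the saddle point lies, the blind forecast that the transition state would be central holds: this is a central transition state. On the course of the path, along the path the bonds change in one stage.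

Charges, always in pairs so I can compare reactant and saddle point on the same atom. O8 carries a charge of -0.35 e on O8 at the reactant end of the path and a charge of -0.36 e on O8 at the transition state. N6 carries a charge of -0.33 e on N6 at the reactant end of the path and a charge of -0.42 e on N6 at the transition state.

Energies come at the end. The convention: barriers are counted from the minimum at the reactant end of the path; unless something else is named they are given in electronic energy, in the gas phase, at ωB97M-V/def2-TZVP//B3LYP-D3(BJ)/def2-SVP. From one end of the path to the other, the computed result is a -3.6 kcal/mol reaction energy in electronic energy between the minima at the two ends of the path at ωB97M-V/def2-TZVP//B3LYP-D3(BJ)/def2-SVP in the gas phase. The climb to the saddle point comes out as a 31.9 kcal/mol barrier in electronic energy above the minimum at the reactant end of the path at ωB97M-V/def2-TZVP//B3LYP-D3(BJ)/def2-SVP in the gas phase. Set against that number, the blind forecast of 28.0 kcal/mol for the barrier in electronic energy above the minimum at the reactant end of the path at ωB97M-V/def2-TZVP//B3LYP-D3(BJ)/def2-SVP in the gas phase came out 3.9 kcal/mol too low.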